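Start with the drawing, and look at which groups sit on and next to the reacting atoms: `CO[C@@H]1[C@@H]([N+](=O)[O-])[C@H:1]2[CH:5]=[N:7][C@:9]1(C)[N:6]=[N:2]2>>CO[C@@H]1[C@@H]([N+](=O)[O-])[CH:1]=[CH:5][N:7]=[C:9]1C.[N:2]#[N:6]`. As drawn, from left to right, this step is a retro-Diels-Alder loss of dinitrogen from the bicyclic adduct of an azine and an alkene. Which atoms carry the change? You want C1 and C9, the two bridgeheads of the bicyclic reactant. C1 bears a hydrogen and is bonded to the ring carbon that bears the nitro group. C9 bears a methyl group and is bonded to the ring carbon that bears the methoxy group. What links these bridgeheads? Three bridges of two atoms each: N6 and N2, joined by a double bond; C5 and N7, joined by a double bond; and the two substituted ring carbons, joined by a single bond. Which bonds break? Two of them: C9-N6 and N2-C1. Does any new bond join atoms that were apart? No. On the right you find two molecules: dinitrogen, whose N6-N2 bond rises to a triple bond, and a six-membered ring with N7 as its one nitrogen. In that ring, C9-N7 rises to a double bond, C1-C5 rises to a double bond, and C5-N7 drops to a single bond.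

A reaction energy is the difference between the separate, relaxed molecules of the two sides; the energies are electronic, in the gas phase; the two levels differ in how the energy is computed, not in the structures: the geometries are those of B3LYP-D3(BJ)/def2-SVP. This step's reaction energy is -37.7 kcal/mol at B3LYP/def2-SVP and -32.0 kcal/mol at B3LYP-D3(BJ)/def2-SVP: a shift of +5.7 kcal/mol. Among the 538 steps counted for this class, the median shift is +5.4 kcal/mol and eight of ten fall between +4.8 kcal/mol and +5.9 kcal/mol; this step, one of those counted, lies inside that span. As to a further step of the class, the estimate of the reaction energy at B3LYP-D3(BJ)/def2-SVP is the value at B3LYP/def2-SVP plus 5.4 kcal/mol, usually to within 0.6 kcal/mol (how far that span reaches from its median); what the margin covers is the shift's spread among the counted steps, not the error of either level. This step by the rule: -37.7 kcal/mol plus 5.4 kcal/mol comes to -32.3 kcal/mol; the value computed at B3LYP-D3(BJ)/def2-SVP is -32.0 kcal/mol; the two values lie 0.3 kcal/mol apart, inside the margin.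

How often such an estimate holds was counted on some computed cases of the class; for further cases it may hold less often.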